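`C[C:9]([CH:8]=[CH2:5])=[CH2:4].N#C[C:6](C#N)=[CH2:7]`

Let us put the two new bonds on the board, C5-C6 and C4-C7, in `C[C:9]([CH:8]=[CH2:5])=[CH2:4].N#C[C:6](C#N)=[CH2:7]>>C[C:9]1=[CH:8][CH2:5][C:6](C#N)(C#N)[CH2:7][CH2:4]1`. No atom pair comes apart outright. C4 and C5 are the methylene ends of `[CH2:5]=[CH:8][C:9](=[CH2:4])C`, C7 is the methylene end of `[CH2:7]=[C:6](C#N)C#N`, and C6 carries both cyano groups. In the same step C8-C9 rises to a double bond, while C5-C8, C9-C4 and C6-C7 each drop to a single bond. The new bonds close a ring of six atoms in `CC1=CCC(C#N)(C#N)CC1`. As drawn, from left to right, this step is a Diels-Alder reaction.

How high is the climb to the saddle point? Which kind of energy do we quote for it, and from where do we count? We need one convention to begin with: the setting, unless another is named: electronic energy, ωB97M-V/def2-TZVP//B3LYP-D3(BJ)/def2-SVP, the gas phase, with a barrier measured from the separated molecules. On that footing the calculation gives a barrier that comes to 12.7 kcal/mol in electronic energy above the separated molecules at ωB97M-V/def2-TZVP//B3LYP-D3(BJ)/def2-SVP in the gas phase.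

Now we walk along the kinds of energy for the same saddle point. With the vibrations at their zero point in the count, we have a barrier that comes to 14.0 kcal/mol in electronic energy with zero-point energy above the separated molecules at ωB97M-V/def2-TZVP//B3LYP-D3(BJ)/def2-SVP in the gas phase. Enthalpy comes next, as a barrier that comes to 13.6 kcal/mol in enthalpy above the separated molecules at ωB97M-V/def2-TZVP//B3LYP-D3(BJ)/def2-SVP in the gas phase. Then we write down a barrier that comes to 25.6 kcal/mol in free energy (harmonic, 1 atm) above the separated molecules at ωB97M-V/def2-TZVP//B3LYP-D3(BJ)/def2-SVP in the gas phase.

The soft vibrations deserve a word here. The treatment of low modes after Grimme gives each vibration an entropy between that of a harmonic oscillator and that of a free rotor, closer to the rotor the softer the vibration, while zero-point energy and enthalpy stay harmonic. That treatment leaves us with a barrier that comes to 26.5 kcal/mol in free energy (low modes after Grimme, 1 atm) above the separated molecules at ωB97M-V/def2-TZVP//B3LYP-D3(BJ)/def2-SVP in the gas phase.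

The standard state is the last choice on this list of kinds. Under the harmonic treatment we now read a barrier that comes to 23.7 kcal/mol in free energy (harmonic, 1 M) above the separated molecules at ωB97M-V/def2-TZVP//B3LYP-D3(BJ)/def2-SVP in the gas phase. Under the Grimme treatment we arrive at a barrier that comes to 24.6 kcal/mol in free energy (low modes after Grimme, 1 M) above the separated molecules at ωB97M-V/def2-TZVP//B3LYP-D3(BJ)/def2-SVP in the gas phase.

What about the place where the count starts? The two partners also form a complex, and that minimum is a zero of its own. Resting the free-energy count on it, we find a barrier that comes to 17.2 kcal/mol in free energy (low modes after Grimme, 1 M) above the complex of the two partners at ωB97M-V/def2-TZVP//B3LYP-D3(BJ)/def2-SVP in the gas phase. Back with the bare electronic energy, the board carries a barrier that comes to 15.2 kcal/mol in electronic energy above the complex of the two partners at ωB97M-V/def2-TZVP//B3LYP-D3(BJ)/def2-SVP in the gas phase. How far apart do the two zeros lie? Counted from the complex of the two partners the barrier in electronic energy at B3LYP-D3(BJ)/def2-SVP in the gas phase is 4.1 kcal/mol higher than counted from the separated molecules. One caution: in a basis of this size each partner borrows the other's basis functions once the two are close, which lowers the complex and the transition state by a few kcal/mol against the separated molecules (basis-set superposition).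

Where does the step lead? We find a reaction energy that comes to -40.5 kcal/mol in electronic energy between the minima at the two ends of the path at ωB97M-V/def2-TZVP//B3LYP-D3(BJ)/def2-SVP in the gas phase. We also have a reaction energy that comes to -36.1 kcal/mol in electronic energy between the minima at the two ends of the path at B3LYP-D3(BJ)/def2-SVP in the gas phase.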